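Student: How high is the barrier for this azide and this alkene, and how much does that number depend on the level of theory?

Tutor: Start with the drawing: `N#CC[N:3]=[N+:4]=[N-:6].N#C[C:5](C#N)=[CH2:7]>>N#CC[N:3]1[N:4]=[N:6][C:5](C#N)(C#N)[CH2:7]1`. On the azide, N3 carries a methylene group, and that methylene group bears a cyano group. N6 is the terminal nitrogen of the chain, and N4 stands between N3 and N6. On the alkene, C5 carries two cyano groups and C7 is a plain methylene end. Two new bonds form, N3-C7 and N6-C5, so the product holds a ring of five atoms: N3, N4, N6, C5 and C7. N3-N4 drops to a single bond, and C7-C5 drops to a single bond.

The step drawn here, read from left to right, is a 1,3-dipolar cycloaddition of an azide to an alkene.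

The saddle point of this step and the minima on both sides were optimised at B3LYP-D3(BJ)/def2-SVP, and every other level you will meet here is a single point on those geometries. Two questions are open. How high is the saddle point above the separated molecules at each level? And what reaction energy belongs to each level?

Take the geometry's own level as the base: the level is B3LYP-D3(BJ)/def2-SVP in the gas phase, the energies are given in electronic energy and a barrier is counted from the separated molecules, unless something else is named. On that footing the calculation finds a barrier of 10.5 kcal/mol at B3LYP-D3(BJ)/def2-SVP in the gas phase, in electronic energy, above the separated molecules. For the two sides of the step it comes to a -18.2 kcal/mol reaction energy at B3LYP-D3(BJ)/def2-SVP in the gas phase, in electronic energy, between the separate, relaxed molecules of the two sides.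

Now the other levels, one name at a time, starting with the two that share the basis set of the geometry's level. The first single point yields a barrier of 16.9 kcal/mol at B3LYP/def2-SVP//B3LYP-D3(BJ)/def2-SVP in the gas phase, in electronic energy, above the separated molecules. The two sides are then separated by a -11.9 kcal/mol reaction energy at B3LYP/def2-SVP//B3LYP-D3(BJ)/def2-SVP in the gas phase, in electronic energy, between the separate, relaxed molecules of the two sides. Going from B3LYP-D3(BJ)/def2-SVP to B3LYP/def2-SVP//B3LYP-D3(BJ)/def2-SVP, in electronic energy in the gas phase, raises the barrier, counted from the separated molecules, by 6.4 kcal/mol.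

For the second of these two, the calculation arrives at a barrier of 13.5 kcal/mol at ωB97X-D/def2-SVP//B3LYP-D3(BJ)/def2-SVP in the gas phase, in electronic energy, above the separated molecules. The two sides of the step stand at a -24.7 kcal/mol reaction energy at ωB97X-D/def2-SVP//B3LYP-D3(BJ)/def2-SVP in the gas phase, in electronic energy, between the separate, relaxed molecules of the two sides. Going from B3LYP-D3(BJ)/def2-SVP to ωB97X-D/def2-SVP//B3LYP-D3(BJ)/def2-SVP, in electronic energy in the gas phase, raises the barrier, counted from the separated molecules, by 3.0 kcal/mol.

Two levels remain, and they share another basis set. With PBE0-D3(BJ)/def2-TZVP, the same saddle point has a barrier of 13.2 kcal/mol at PBE0-D3(BJ)/def2-TZVP//B3LYP-D3(BJ)/def2-SVP in the gas phase, in electronic energy, above the separated molecules. Its companion for the two sides is a -21.3 kcal/mol reaction energy at PBE0-D3(BJ)/def2-TZVP//B3LYP-D3(BJ)/def2-SVP in the gas phase, in electronic energy, between the separate, relaxed molecules of the two sides. Going from B3LYP-D3(BJ)/def2-SVP to PBE0-D3(BJ)/def2-TZVP//B3LYP-D3(BJ)/def2-SVP, in electronic energy in the gas phase, raises the barrier, counted from the separated molecules, by 2.7 kcal/mol.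

The final single point delivers a barrier of 17.8 kcal/mol at M06-2X/def2-TZVP//B3LYP-D3(BJ)/def2-SVP in the gas phase, in electronic energy, above the separated molecules. For the two sides it delivers a -18.4 kcal/mol reaction energy at M06-2X/def2-TZVP//B3LYP-D3(BJ)/def2-SVP in the gas phase, in electronic energy, between the separate, relaxed molecules of the two sides. Going from B3LYP-D3(BJ)/def2-SVP to M06-2X/def2-TZVP//B3LYP-D3(BJ)/def2-SVP, in electronic energy in the gas phase, raises the barrier, counted from the separated molecules, by 7.3 kcal/mol.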